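`CC(C)[C:8](C)=[C:6]=O.CC(C)[CH:1]=[O:5]`

What happens to the barrier of this ring-forming reaction when the isopropyl group on the aldehyde carbon C1 is replaced by a methyl group?

Let us begin with the drawing, `CC(C)[C:8](C)=[C:6]=O.CC(C)[CH:1]=[O:5]>>CC(C)[C@@:8]1(C)[C:6](=O)[O:5][C@@H:1]1C(C)C`. The ketene `C[C:8](=[C:6]=O)C(C)C` is the same in both members. Its C8 carries a methyl group and an isopropyl group, and it is double-bonded to C6, the carbon that also holds the ketene oxygen. The second molecule is an aldehyde: `CC(C)[CH:1]=[O:5]` in the isopropyl member and `C[CH:1]=[O:5]` in the methyl member. C1 is its carbonyl carbon and O5 its oxygen. Now the bonds. C8-C1 forms and C6-O5 forms, while C8-C6 drops to a single bond and C1-O5 drops to a single bond. The product, `CC(C)[C@H:1]1[O:5][C:6](=O)[C@:8]1(C)C(C)C` for the isopropyl member, holds a four-membered ring. The one change sits directly on C1, an atom that gains a bond.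

What would one predict from the structures alone? From the structures one would expect two effects of that group. The forecaster reasoned that a larger alkyl group would donate slightly more into the carbonyl and make C1 a touch less electrophilic. It reasoned that an isopropyl group on C1 would have to pass the methyl and isopropyl groups on C8 during ring closure, and it judged this the stronger effect. The forecaster concluded that the methyl member should have the lower barrier, and it guessed a definite gap from this one change of branching.

For the energies, barriers are counted from the separated molecules; unless something else is named they are given in electronic energy, in the gas phase, at ωB97M-V/def2-TZVP//B3LYP-D3(BJ)/def2-SVP. Turning to the order of the two barriers, the blind forecast that the methyl member would have the lower barrier does not hold: the barrier in electronic energy above the separated molecules at ωB97M-V/def2-TZVP//B3LYP-D3(BJ)/def2-SVP in the gas phase for the isopropyl member, 24.7 kcal/mol, is lower than that for the methyl member, 26.5 kcal/mol. The blind forecast of 2.0 kcal/mol for the gap by which the methyl member would lie below the other, both barriers taken in electronic energy above the separated molecules at ωB97M-V/def2-TZVP//B3LYP-D3(BJ)/def2-SVP in the gas phase, came out 3.8 kcal/mol too large. Going from the isopropyl member to the methyl member in the calculation, the barrier in electronic energy above the separated molecules at ωB97M-V/def2-TZVP//B3LYP-D3(BJ)/def2-SVP in the gas phase of the methyl member lies 1.8 kcal/mol above that of the isopropyl member. The barrier in electronic energy above the separated molecules at B3LYP-D3(BJ)/def2-SVP in the gas phase for the isopropyl member, 21.4 kcal/mol, and that for the methyl member, 21.5 kcal/mol, are about the same.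

Now look inside each transition state, one bond at a time. For the bonds and atoms there, by bond order is meant the Wiberg bond order in the IAO basis, by charge the IAO charge, at B3LYP-D3(BJ)/def2-SVP. Start at C1, the atom that carries the changed group, and at the bond C8-C1. The two members are about the same in the share of its change in bond order that C8-C1 has made, the charge on C8 and the charge on C1, all at the transition state. Then look at C6-O5, the bond from the aldehyde oxygen to the ketene carbon. The share of its change in bond order that C6-O5 has made at the transition state of the methyl member, 48%, is larger than that at the transition state of the isopropyl member, 37%. At O5 itself, the charge on O5 at the transition state of the methyl member, -0.35 e, is more positive than that at the transition state of the isopropyl member, -0.44 e. Within the methyl member, at the transition state of the methyl member, C8-C1 is less advanced than C6-O5. The transition state is early in both members. At the product end of the step, the reaction energy in electronic energy between the separate, relaxed molecules of the two sides at ωB97M-V/def2-TZVP//B3LYP-D3(BJ)/def2-SVP in the gas phase for the isopropyl member, -36.5 kcal/mol, and that for the methyl member, -35.8 kcal/mol, are about the same.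

How does the share of change made by C6-O5 at the transition state go with the barrier?

In this pair the lower barrier in electronic energy above the separated molecules at ωB97M-V/def2-TZVP//B3LYP-D3(BJ)/def2-SVP in the gas phase goes with the smaller share of its change in bond order that C6-O5 has made at the transition state.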